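Notes to self on this one step. The forecaster saw the structures, the bonds that change, the level, the medium and what was asked, and it saw no number of the calculation. The step as drawn: `c1cc[c:2]([O:5]/[CH:6]=[N:9]/C2CCCC2)cc1>>c1cc[c:2]([N:9](C2CCCC2)[CH:6]=[O:5])cc1`. The step drawn here, read from left to right, is a Chapman rearrangement.

Reading the left side: C2 of a phenyl ring is bonded to O5, O5 is bonded to C6, and C6, which bears one hydrogen, has a double bond to N9. N9 carries the cyclopentyl ring. On the right, C2 is bonded to N9, N9 still carries the cyclopentyl ring, and C6 has a double bond to O5. So C2-N9 forms and C2-O5 breaks, while C6-N9 drops to a single bond and O5-C6 rises to a double bond. Three questions to carry through: how long the two bonds to C2 are at the saddle point, how high the climb is, and where along the way the saddle point stands. The forecast goes down here, then the numbers one at a time.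

The forecaster pictured a lone pair on N9 attacking C2 with C2-O5 stretching. It pictured C2 bridging O5 and N9 in a cyclic arrangement of C2, O5, C6 and N9. The forecaster reasoned that a ring with no electron-withdrawing group would poorly stabilise a negative charge building on it. It expected a slow step on that account. It reasoned that the C6 linkage would hold O5 and N9 at a fixed span, so C2 should sit nearly equidistant from both at the transition state. It guessed one length for each of the two bonds to C2 from that picture. The forecaster reasoned that the conjugation of the amide would make the step strongly exergonic. It judged that the cyclic arrangement would be intrinsically costly, and it concluded that the transition state should sit centrally between reactant and product.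

Now the calculation, starting with the bond being lost. The reactant has a C2-O5 distance of 1.38 Å at the reactant end of the path, and the saddle point shows a C2-O5 distance of 1.78 Å at the transition state. The forecast of 1.90 Å for C2-O5 is 0.12 Å longer than the calculated value and counts as a hit. On the nitrogen side, the product has a C2-N9 distance of 1.43 Å at the product end of the path, and the saddle point shows a C2-N9 distance of 1.89 Å at the transition state. The forecast of 2.00 Å for C2-N9 is 0.11 Å longer than the calculated value and counts as a hit.

On to energies. Barriers are counted from the reactant at its lowest located minimum; unless something else is named they are given in free energy (low modes after Grimme, 1 M), in the gas phase, at ωB97M-V/def2-TZVP//B3LYP-D3(BJ)/def2-SVP. Between the two ends of the step the calculation has a reaction energy of -17.9 kcal/mol in free energy (low modes after Grimme, 1 M) between the separate, relaxed molecules of the two sides at ωB97M-V/def2-TZVP//B3LYP-D3(BJ)/def2-SVP in the gas phase. A word on the medium comes next. Going from the gas phase to a conductor-like polarizable continuum model of acetonitrile at B3LYP-D3(BJ)/def2-SVP, in electronic energy, lowers the barrier, counted from the reactant at its lowest located minimum, by 2.6 kcal/mol. With toluene as the medium, going from the gas phase to a conductor-like polarizable continuum model of toluene at B3LYP-D3(BJ)/def2-SVP, in electronic energy, lowers the barrier, counted from the reactant at its lowest located minimum, by 1.4 kcal/mol. Then the climb itself. On the geometries optimised at B3LYP-D3(BJ)/def2-SVP, the saddle point's and those of the minima on both sides, the barrier in free energy (low modes after Grimme, 1 M) above the reactant at its lowest located minimum in the gas phase comes to 42.3 kcal/mol at B3LYP-D3(BJ)/def2-SVP, 40.7 kcal/mol at PBE0-D3(BJ)/def2-TZVP, 43.2 kcal/mol at ωB97X-D/def2-SVP, 42.0 kcal/mol at ωB97X-D/def2-TZVP and 42.1 kcal/mol at ωB97M-V/def2-TZVP. The blind forecast of 38.0 kcal/mol for the barrier in free energy (low modes after Grimme, 1 M) above the reactant at its lowest located minimum at ωB97M-V/def2-TZVP//B3LYP-D3(BJ)/def2-SVP in the gas phase lies 4.1 kcal/mol under the calculated value.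

What does the saddle point look like? Bond orders are Wiberg bond orders in the IAO basis and charges are IAO charges, at B3LYP-D3(BJ)/def2-SVP. The two bonds to C2 appear as C2-N9 with a bond order of 0.49 at the transition state and C2-O5 with a bond order of 0.52. Around C6 the calculation has O5-C6 with a bond order of 1.32 and C6-N9 with a bond order of 1.60. For charges, the reactant has a charge of -0.29 e on O5 at the reactant end of the path, and the saddle point has a charge of -0.40 e on O5 at the transition state. On the nitrogen, the reactant has a charge of -0.34 e on N9 at the reactant end of the path, and the saddle point has a charge of -0.25 e on N9 at the transition state.

The motion across the top is next. The saddle point has a single imaginary frequency of 633i cm-1. In that mode, C2-N9 makes up 39% of the stretching of the two forming and breaking bonds in the imaginary mode, and C2-O5 makes up 61% of the stretching of the two forming and breaking bonds in the imaginary mode.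

How far have the bonds come? C2-N9 has covered 49% of the way to its product bond order at the transition state, and C2-O5 has covered 48% of the way to its product bond order. On average the two forming and breaking bonds stand at 49% of their change in bond order. The computed path also gives a synchronicity of 0.99 at the transition state. Along the path the bonds change in one stage. The blind forecast that the transition state would be central holds: this is a central transition state.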